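Student: When somebody quotes the barrier of this cycloaddition, which number is meant?

Tutor: Begin with the bonds. The diene `[CH:2]1=[CH:9]C[CH:6]=[CH:3]1` meets the enone `[CH2:1]=[CH:4]C(=O)C(F)(F)F`, and two new bonds form: C9-C1 closes at the methylene end of the enone, and C6-C4 closes at the carbon that bears the trifluoroacetyl group. Within the diene, C9-C2 drops to a single bond, C3-C6 drops to a single bond, and C2-C3 rises to a double bond. In the enone, C1-C4 drops to a single bond. At the transition state the reacting atoms form a ring of six, in the endo arrangement, with the enone s-cis. The product is the bicyclic ketone `O=C([C@H]1C[C@H]2C=C[C@@H]1C2)C(F)(F)F`.

That is one saddle point. How high does it stand, in which kind of energy, and counted from where? A convention comes ahead of any number: unless something else is named, an energy here is an electronic energy at ωB97M-V/def2-TZVP on geometries from B3LYP-D3(BJ)/def2-SVP in the gas phase, and a barrier is counted from the separated molecules. Under that convention the calculation finds a barrier in electronic energy above the separated molecules at ωB97M-V/def2-TZVP//B3LYP-D3(BJ)/def2-SVP in the gas phase that comes to 7.3 kcal/mol.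

Now change the kind of energy, one move at a time. With the vibrations of the resting molecules included, we have a barrier in electronic energy with zero-point energy above the separated molecules at ωB97M-V/def2-TZVP//B3LYP-D3(BJ)/def2-SVP in the gas phase that comes to 9.4 kcal/mol. The thermal terms then lead to a barrier in enthalpy above the separated molecules at ωB97M-V/def2-TZVP//B3LYP-D3(BJ)/def2-SVP in the gas phase that comes to 8.6 kcal/mol. The free energy of activation is the free energy of the transition state minus that of the chosen starting point, and it is the quantity that enters a rate constant. Here the computed value is a barrier in free energy (harmonic, 1 atm) above the separated molecules at ωB97M-V/def2-TZVP//B3LYP-D3(BJ)/def2-SVP in the gas phase that comes to 22.1 kcal/mol. Treating the low modes differently yields a barrier in free energy (low modes after Grimme, 1 atm) above the separated molecules at ωB97M-V/def2-TZVP//B3LYP-D3(BJ)/def2-SVP in the gas phase that comes to 22.7 kcal/mol. Changing the standard state as well leaves a barrier in free energy (low modes after Grimme, 1 M) above the separated molecules at ωB97M-V/def2-TZVP//B3LYP-D3(BJ)/def2-SVP in the gas phase that comes to 20.8 kcal/mol.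

Student: And from where else can one count?

Tutor: There is a second place to begin the count, and for it the same saddle point shows a barrier in electronic energy above the complex of the two partners at ωB97M-V/def2-TZVP//B3LYP-D3(BJ)/def2-SVP in the gas phase that comes to 12.5 kcal/mol.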